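Start with what sits on the reacting carbons. In the diene `[CH2:6]=[CH:4][C:1](=[CH2:2])C(F)(F)F` the trifluoromethyl group is on the inner carbon C1, next to the methylene end C2, while the other end, C6, hangs on the plain carbon C4. In the dienophile `[CH2:8]=[C:5](Cl)C=O` one alkene carbon, C5, carries both the chlorine and the aldehyde group, and C8 is a bare methylene. To reach `O=C[C@:5]1(Cl)[CH2:6][CH:4]=[C:1](C(F)(F)F)[CH2:2][CH2:8]1` the bonds C6-C5 and C2-C8 form. The product is a cyclohexene whose ring double bond lies between C4 and C1.

How high a climb would one expect from the drawings alone? The forecaster reasoned that the aldehyde group and the chlorine should pull electron density out of the alkene and make it a willing partner. It thought that the trifluoromethyl group should make the diene a reluctant one. The forecaster judged that a carbon bearing two groups on the dienophile side would add to the cost, so it expected a barrier toward the upper part of the usual range for such ring closures. For the energy released, the forecaster argued that trading two pi bonds for two sigma bonds should pay well, but it expected the fully substituted C5 to take some of that back.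

A convention is needed for what comes next: energies are given in electronic energy at ωB97M-V/def2-TZVP//B3LYP-D3(BJ)/def2-SVP in the gas phase, unless something else is named, and a barrier is counted from the separated molecules. For the endo saddle point, with its ring of six reacting atoms, the calculation finds a 15.2 kcal/mol barrier in electronic energy above the separated molecules at ωB97M-V/def2-TZVP//B3LYP-D3(BJ)/def2-SVP in the gas phase. The blind forecast of 22.0 kcal/mol for the barrier in electronic energy above the separated molecules at ωB97M-V/def2-TZVP//B3LYP-D3(BJ)/def2-SVP in the gas phase came out 6.8 kcal/mol too high. On the energy of the whole step, the blind forecast of -36.0 kcal/mol for the reaction energy in electronic energy between the separate, relaxed molecules of the two sides at ωB97M-V/def2-TZVP//B3LYP-D3(BJ)/def2-SVP in the gas phase came out 15.8 kcal/mol too high.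

That bare figure is one of several correct ones for the same saddle point. With the vibrations included, going from electronic energy to electronic energy with zero-point energy at B3LYP-D3(BJ)/def2-SVP in the gas phase raises the barrier, counted from the separated molecules, by 1.5 kcal/mol. One step on, going from electronic energy to enthalpy at B3LYP-D3(BJ)/def2-SVP in the gas phase moves the barrier, counted from the separated molecules, by 1.0 kcal/mol, which counts as about the same. The free energy of activation is the free-energy gap between the saddle point and the starting molecules, the quantity that enters a rate expression. Here going from electronic energy to free energy (harmonic, 1 atm) at B3LYP-D3(BJ)/def2-SVP in the gas phase raises the barrier, counted from the separated molecules, by 13.7 kcal/mol. If the soft vibrations are handled differently, going from electronic energy to free energy (low modes after Grimme, 1 atm) at B3LYP-D3(BJ)/def2-SVP in the gas phase raises the barrier, counted from the separated molecules, by 15.0 kcal/mol. With that same handling and the other standard state, the saddle point stands at a 28.3 kcal/mol barrier in free energy (low modes after Grimme, 1 M) above the separated molecules at ωB97M-V/def2-TZVP//B3LYP-D3(BJ)/def2-SVP in the gas phase.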